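Study notes, one step: `c1csc([C:9]#[N+:5][O-:8])c1.[CH2:7]=[CH2:1]>>c1csc([C:9]2=[N:5][O:8][CH2:1][CH2:7]2)c1`. On the left, C9 carries a thiophene ring and is triple-bonded to N5. N5 bears the formal positive charge and is joined to O8, which bears the formal negative charge. C1 and C7 are the two ends of a double bond and carry hydrogens and nothing else. Partner A is `[O-:8][N+:5]#[C:9]c1cccs1`, which bears N5, O8 and C9, and partner B is `[CH2:7]=[CH2:1]`, which bears C1 and C7. As drawn, from left to right, this step is a 1,3-dipolar cycloaddition of a nitrile oxide to an alkene.

Reading the drawing: two bonds form, C9-C7 and O8-C1, and the product has a five-membered ring. C7-C1 drops to a single bond. C9-N5 is triple on the left and double on the right. Open points for me: does anything sit between the two ends of the path, how long are the new bonds at the saddle point, how far has each come, and how high is the climb?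

On the first point, the path runs in one stage. The transition state is a ring of five reacting atoms with a single imaginary frequency of 394i cm-1, and the optimised structure has 2.21 Å for C9-C7 and 2.35 Å for O8-C1 at the transition state. For scale, compare C9-C7 measuring 1.52 Å at the product end of the path and O8-C1 measuring 1.45 Å.

Now for how far each bond has come, and a note on terms: the bond orders are of Wiberg's kind, in the IAO basis and the charges are IAO charges, at B3LYP-D3(BJ)/def2-SVP. The bond order of C9-C7 at the transition state, 0.29, is larger than that of O8-C1, 0.22. In terms of progress, C9-C7 has made 30% of its change in bond order at the transition state, and O8-C1 has made 24% of its change in bond order. And the bonds already present in the partners? At the saddle point the calculation has C9-N5 with a bond order of 2.03, C7-C1 with a bond order of 1.70 and O8-N5 with a bond order of 1.42. Placing the point on the path: this is an early transition state.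

Which pairing of frontier orbitals sits closer, looking at both directions between the partners? Here, the gap from the HOMO of partner A to the LUMO of partner B at B3LYP-D3(BJ)/def2-SVP, 6.5 eV, is larger than the gap from the HOMO of partner B to the LUMO of partner A at B3LYP-D3(BJ)/def2-SVP, 5.8 eV.

That leaves the energies, and a convention to keep in mind: unless something else is named, an energy here is an electronic energy at ωB97X-D/def2-TZVP on geometries from B3LYP-D3(BJ)/def2-SVP in the gas phase and a barrier is counted from the complex of the two partners. The climb comes out as a 17.0 kcal/mol barrier in electronic energy above the complex of the two partners at ωB97X-D/def2-TZVP//B3LYP-D3(BJ)/def2-SVP in the gas phase. The step closes with a reaction energy that comes to -44.8 kcal/mol in electronic energy between the minima at the two ends of the path at ωB97X-D/def2-TZVP//B3LYP-D3(BJ)/def2-SVP in the gas phase.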